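The question is how high the barrier of the step `CC(=O)[CH:2]=[N+:6]=[N-:1].CCS[CH:7]=[CH2:9]>>CCS[C@@H:7]1[C@@H:2](C(C)=O)[N:6]=[N:1][CH2:9]1` stands and what its transition state looks like.

The forecaster reasoned that the acetyl group on C2 would pull electron density from that carbon and leave the diazo group a weaker donor and a better acceptor. As drawn, from left to right, this step is a 1,3-dipolar cycloaddition of a diazo compound to an alkene. Partner A is `CC(=O)[CH:2]=[N+:6]=[N-:1]`, which bears N1, C2 and N6, and partner B is `[CH2:9]=[CH:7]SCC`, which bears C7 and C9. As drawn, C2-C7 and N1-C9 form, and a five-membered ring closes through C7, C2, N6, N1 and C9. C2-N6 drops to a single bond, and C7-C9 drops to a single bond.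

The ethylthio group on C7 should push electron density through the double bond onto C9. The forecaster concluded that the filled orbital of partner B would feed the empty orbital of partner A. It reasoned that the largest lobe of that empty orbital would sit on N1. The forecaster expected the N1-C9 contact to be the more developed one. The C2-C7 contact between the sulfur-bearing carbon and the acetyl-bearing carbon was expected to stay long. The forecaster judged that this electronic match should ease the barrier. The forecaster argued that bending two planar partners together would still cost energy. The forecaster inferred an early transition state from two long forming bonds and mildly distorted partners.

Now to the calculation. The path runs in one stage, and its saddle point has a single imaginary frequency of 472i cm-1. The height of that saddle point comes next. The level is ωB97M-V/def2-TZVP//B3LYP-D3(BJ)/def2-SVP in the gas phase, the energies are given in electronic energy and a barrier is counted from the separated molecules, unless something else is named. Keeping the structures of the saddle point and of the minima on both sides as B3LYP-D3(BJ)/def2-SVP gave them, the barrier in electronic energy above the separated molecules in the gas phase is 14.1 kcal/mol at B3LYP-D3(BJ)/def2-SVP, 21.5 kcal/mol at B3LYP/6-31G(d), 12.3 kcal/mol at B3LYP-D3(BJ)/6-31G(d), 18.0 kcal/mol at M06-2X/6-311+G(d,p) and 19.2 kcal/mol at ωB97M-V/def2-TZVP. The blind forecast of 17.0 kcal/mol for the barrier in electronic energy above the separated molecules at ωB97M-V/def2-TZVP//B3LYP-D3(BJ)/def2-SVP in the gas phase proved 2.2 kcal/mol too low. The step as a whole comes with a reaction energy that comes to -32.3 kcal/mol between the separate, relaxed molecules of the two sides, in electronic energy at ωB97M-V/def2-TZVP//B3LYP-D3(BJ)/def2-SVP in the gas phase.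

Reshaping the molecules for the saddle point has its price: the electronic distortion energy of partner A at B3LYP-D3(BJ)/def2-SVP in the gas phase, 25.4 kcal/mol, is larger than that of partner B, 9.2 kcal/mol. The two reshaped molecules then meet with an electronic interaction energy of -20.4 kcal/mol between the two distorted partners at the transition state at B3LYP-D3(BJ)/def2-SVP in the gas phase.

The geometry of the saddle point is the next question. The transition state is s-trans: the oxygen of the carbonyl group on C2 lies on the side of its bond to C2 away from the double bond C2-N6. The optimised structure has a C2-C7 distance of 2.25 Å at the transition state, set against a C2-C7 distance of 1.53 Å at the product end of the path. The blind forecast of 2.45 Å for C2-C7 at the transition state proved 0.20 Å too long. The other new contact comes to an N1-C9 distance of 2.12 Å, set against an N1-C9 distance of 1.48 Å at the product end of the path. The blind forecast of 2.15 Å for N1-C9 at the transition state proved 0.03 Å too long, which counts as a hit.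

Bond orders describe the same structure. Charges are IAO charges and bond orders are Wiberg bond orders in the IAO basis, at B3LYP-D3(BJ)/def2-SVP. The bonds already present in the two molecules stand at a C2-N6 bond order of 1.21 at the transition state, a C7-C9 bond order of 1.50 and an N6-N1 bond order of 2.25. The balance between the two new bonds is given by a synchronicity of 0.94 at the transition state, and at the transition state, N1-C9 and C2-C7 are about equally far along.

The remaining matter is the position of the saddle point on the path. C2-C7 has covered 35% of the way to its product bond order at the transition state, and N1-C9 has covered 40% of the way to its product bond order. The two forming bonds have made 37% of their change in bond order on average. The blind forecast that the transition state would be early holds: the transition state is early.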